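`Cl[C:6]#[N+:9][O-:4].CO[C:2]1=[CH:8]CCCC1=O`

The bonds of this case change within a ring of five atoms: C6, N9 and O4 of the chloronitrile oxide `Cl[C:6]#[N+:9][O-:4]`, and C2 and C8 of the cyclic enone `CO[C:2]1=[CH:8]CCCC1=O`. In the first partner C6 carries the chlorine and is drawn with a triple bond to N9, which bears the formal positive charge; O4, at the other end, bears the negative one. In the second partner C2 holds the methoxy group and sits next to the ketone carbon, while C8 is the ring carbon that carries one hydrogen. The product `CO[C@@:2]12C(=O)CCC[C@@H:8]1[O:4][N:9]=[C:6]2Cl` has a five-membered ring of these same atoms fused to the six-membered carbocycle.

Reading the drawn structures side by side, two bonds form, C6-C2 and O4-C8. The carbon-carbon double bond C2-C8 drops to a single bond. The triple bond between C6 and N9 is drawn as a double bond in the product. Both formal charges are gone in the product, and C2 and C8 become stereocentres at the ring fusion.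

Several things remain open once the structures have been read. How many stages does the path have? Where on it does the transition state lie, and how high? How far have the two new bonds come at that place?

Two conventions are needed for what comes next. For the energies, unless something else is named, an energy here is an electronic energy at B3LYP-D3(BJ)/def2-SVP in the gas phase, and a barrier is counted from the complex of the two partners. For the bonding, the bond orders are of Wiberg's kind, in the IAO basis.

At the reactant end of the path the matter of interest is the distance between the two pairs of atoms that are to be joined. In the calculation, 3% into the stretch of the path in which the bonds change, the electronic energy at B3LYP-D3(BJ)/def2-SVP in the gas phase stands at 8.6 kcal/mol above the complex of the two partners; C6-C2 is 2.59 Å long (bond order 0.05), O4-C8 is 2.54 Å long (0.06).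

The next thing to look at is the summit. According to the computed path, the transition state comes at 31% of the stretch of the path in which the bonds change. Its position can also be put in terms of the bonds themselves: judged by how far the bond changes have come, the transition state is early. The climb along this path comes out as a barrier of 13.7 kcal/mol in electronic energy above the complex of the two partners at B3LYP-D3(BJ)/def2-SVP in the gas phase. A single-point energy on the same geometries yields a barrier of 16.5 kcal/mol in electronic energy above the complex of the two partners at ωB97M-V/def2-TZVP//B3LYP-D3(BJ)/def2-SVP in the gas phase.

As for the two new bonds at the summit, O4-C8 and C6-C2 are about equally far along at the transition state. Their midpoints are located separately: C6-C2 is half changed at 52% of the stretch of the path in which the bonds change, and O4-C8 is half changed at 51% of that stretch. On the number of stages, the path has a single stage.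

What remains is the product end, where the question is what lengths and bond orders the two new ring bonds have reached and where the energy then stands. The optimised path shows that 98% into the stretch of the path in which the bonds change, the electronic energy at B3LYP-D3(BJ)/def2-SVP in the gas phase stands at 26.5 kcal/mol below the complex of the two partners; C6-C2 is 1.61 Å long (bond order 0.88), O4-C8 is 1.56 Å long (0.85).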